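`O=c1o[cH:9][cH:6][cH:2][cH:7]1.CS(=O)(=O)/[CH:3]=[CH:8]/C>>CS(=O)(=O)[C@H:3]1[C@@H:7]2C(=O)O[C@@H:9]([CH:6]=[CH:2]2)[C@@H:8]1C`

`O=c1o[cH:9][cH:6][cH:2][cH:7]1.C/[CH:8]=[CH:3]/C(F)(F)F>>C[C@@H:8]1[C@@H:9]2OC(=O)[C@@H:7]([CH:2]=[CH:6]2)[C@H:3]1C(F)(F)F`

As drawn, from left to right, either reaction is a Diels-Alder reaction of a 2-pyrone with an alkene.

The single change between the two structures is the group on C3: the methylsulfonyl member carries a methylsulfonyl group there, the trifluoromethyl member a trifluoromethyl group. That group sits directly on a reacting atom, C3, which gains a bond. In both members the pyrone is the same molecule, a six-membered ring of five carbons and one oxygen, with a carbonyl carbon next to the ring oxygen; C9 is bonded to the ring oxygen, C7 to the carbonyl carbon, and C2 and C6 lie between them. The alkene partner is trans, with C3 double-bonded to C8, and C8 bears a methyl group. Two bonds form, C7-C3 and C9-C8, and no bond breaks. C3-C8 drops to a single bond, as do C7-C2 and C6-C9, and C2-C6 rises to a double bond. Each product is a bridged bicyclic lactone: C7 and C9 are the bridgeheads, joined by three two-atom bridges, namely the carbonyl carbon with the ring oxygen, C2 with C6, and C3 with C8.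

Two barriers that lie 1.0 kcal/mol or less apart count as too close to call; the barriers are told in electronic energy, in the gas phase; the two barriers have one kind of zero: the separated molecules; each structure is the one optimised at B3LYP-D3(BJ)/def2-SVP, whatever the level of its energy.

At B3LYP-D3(BJ)/def2-SVP the barrier is 11.5 kcal/mol for the methylsulfonyl member and 16.7 kcal/mol for the trifluoromethyl member; the gap is 5.2 kcal/mol, and the lower barrier is the methylsulfonyl member's.

The methylsulfonyl member's barrier stands at 18.8 kcal/mol and the trifluoromethyl member's at 21.7 kcal/mol at ωB97M-V/def2-TZVP; the gap is 2.9 kcal/mol, and the lower barrier is the methylsulfonyl member's.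

The barriers move by +7.3 kcal/mol for the methylsulfonyl member and by +5.0 kcal/mol for the trifluoromethyl member between B3LYP-D3(BJ)/def2-SVP and ωB97M-V/def2-TZVP; taken as the trifluoromethyl member's barrier less the methylsulfonyl member's, the gap is +5.2 kcal/mol at B3LYP-D3(BJ)/def2-SVP and +2.9 kcal/mol at ωB97M-V/def2-TZVP, a move of 2.3 kcal/mol.

Among 178 counted pairs that 125 reactions of the class form, the median size of a barrier's move is 4.4 kcal/mol, that of a gap's move 0.5 kcal/mol; 1.1 kcal/mol or less holds for eight of ten gaps; among the 128 pairs with a called gap at B3LYP-D3(BJ)/def2-SVP the order is the same at ωB97M-V/def2-TZVP for 114, the other way round for 1 and too close to call for 13; this pair is among those counted.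

For a further pair of this class, carry the gap over from B3LYP-D3(BJ)/def2-SVP to ωB97M-V/def2-TZVP unchanged and allow 1.1 kcal/mol, which covers eight cases of ten; a single barrier is another matter: its median move, 4.4 kcal/mol, is at least twice the gap's, 0.5 kcal/mol; these numbers are on the change of level alone, not on how true either level is.

Here the gap moves by 2.3 kcal/mol and so lies beyond the 1.1 kcal/mol that eight of ten keep; and the order stands: the lower barrier is the methylsulfonyl member's at B3LYP-D3(BJ)/def2-SVP and at ωB97M-V/def2-TZVP.

How often such an estimate holds was counted on some computed cases of the class; for further cases it may hold less often.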